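In `CC/[CH:8]=[O+:9]/[BH3-:5]>>CC[CH2:8][O:9][BH2:5]`, H5-C8 forms and B5-H5 breaks. The step drawn here, read from left to right, is a hydride shift from boron to carbon in the Lewis adduct of a borane and a carbonyl compound. On the left stands the adduct of propanal and borane. O9 is bonded to B5 and carries a formal positive charge, while B5 carries a formal negative charge and three hydrogens, H5 among them. C8 bears an ethyl group and one hydrogen and is doubly bonded to O9. On the right stands propoxyborane, a neutral molecule with no formal charges. H5 passes from B5 to C8. C8-O9 drops to a single bond, which makes C8 a methylene carbon bearing H5, a second hydrogen and the ethyl group. O9 has two neighbours, C8 and B5. B5 has three neighbours, O9 and two hydrogens. Both levels are run on one set of geometries, from B3LYP-D3(BJ)/def2-SVP; reaction energies are differences between the reactant and the product, each at its lowest located minimum; the energies are electronic, in the gas phase. This step's reaction energy is -39.3 kcal/mol at M06-2X/def2-TZVP and -37.1 kcal/mol at ωB97M-V/def2-TZVP; that is a shift of +2.2 kcal/mol. Over 253 counted steps of this class, the shift has a median of +2.2 kcal/mol, eight of ten from +1.8 kcal/mol to +2.6 kcal/mol; among those counted, this step lies inside that span. With a further step of this class in hand, the reaction energy at ωB97M-V/def2-TZVP is estimated as the one at M06-2X/def2-TZVP plus 2.2 kcal/mol, allowing 0.4 kcal/mol (how far the span above reaches from its median); the margin is on the shift between the two levels alone, not on how accurate either level is. On this step -39.3 kcal/mol plus 2.2 kcal/mol gives -37.1 kcal/mol, which is the value computed at ωB97M-V/def2-TZVP to the tenth.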